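Notes to self, starting from the drawn structures. In `C[CH:1]=[N+:2]=[N-:3]` the diazo carbon C1 carries a methyl group and one hydrogen, and N2 sits between C1 and the terminal N3. In `C[C:7]1=[CH:5]C(=O)OC1=O` the double bond joins C7 and C5 inside a five-membered anhydride ring. C7 carries a methyl group and C5 carries a hydrogen. Each of the two is bonded to a carbonyl carbon.

Two bonds form on every path, and they close a new five-membered ring that holds N2 and N3. The fork is which pair forms. Paths 1 and 2 form C1-C7 and N3-C5, as in `C[CH:1]=[N+:2]=[N-:3].C[C:7]1=[CH:5]C(=O)OC1=O>>C[C@H:1]1[N:2]=[N:3][C@H:5]2C(=O)OC(=O)[C@@:7]12C`. Paths 3 and 4 form C1-C5 and N3-C7, as in `C[CH:1]=[N+:2]=[N-:3].C[C:7]1=[CH:5]C(=O)OC1=O>>C[C@H:1]1[N:2]=[N:3][C@@:7]2(C)C(=O)OC(=O)[C@@H:5]12`. Within a pair the bonds are the same, and each path goes by its product: path 1 gives `C[C@H:1]1[N:2]=[N:3][C@H:5]2C(=O)OC(=O)[C@@:7]12C`, path 2 gives `C[C@@H:1]1[N:2]=[N:3][C@H:5]2C(=O)OC(=O)[C@@:7]12C`, path 3 gives `C[C@H:1]1[N:2]=[N:3][C@:7]2(C)C(=O)OC(=O)[C@H:5]12` and path 4 gives `C[C@H:1]1[N:2]=[N:3][C@@:7]2(C)C(=O)OC(=O)[C@@H:5]12`. On all four, C1-N2 drops to a single bond and C5-C7 drops to a single bond.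

From these structures the forecaster reasoned that the regiochemistry should matter most. It expected the nucleophilic diazo carbon C1 to go for the alkene carbon that would be more electrophilic and less encumbered. The methyl group on C7 was thought to donate electron density into the double bond and to stand in the way of a new quaternary centre. The forecaster argued that paths 3 and 4 would sit below paths 1 and 2. The forecaster pictured the methyl on C1 anti to the anhydride ring in paths 3 and 2 and syn to it in paths 4 and 1. The syn approaches should cost more through repulsion with the anhydride ring. In path 1 the methyl on C7 should add to that repulsion. The forecaster judged that path 3 would have the lowest barrier, path 4 the next, path 2 the next and path 1 the highest.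

What follows is electronic energy at ωB97M-V/def2-TZVP on geometries from B3LYP-D3(BJ)/def2-SVP in the gas phase wherever nothing else is named, with each barrier counted from the separated molecules. The blind forecast that the barriers would rise in the order path 3, path 4, path 2 and path 1 does not hold: in rising order of the barrier in electronic energy above the separated molecules at ωB97M-V/def2-TZVP//B3LYP-D3(BJ)/def2-SVP in the gas phase: path 4, 6.4 kcal/mol, and path 3, 6.8 kcal/mol, and path 1, 7.2 kcal/mol, about the same; path 2, 8.5 kcal/mol.

Now the saddle points, where the reacting atoms form a ring of five atoms on every path. Bond orders are Wiberg bond orders in the IAO basis, at B3LYP-D3(BJ)/def2-SVP. For the pair C1-C7 and N3-C5, the optimised structure has C1-C7 at 2.18 Å and N3-C5 at 2.27 Å at the transition state of path 1. C1-C7 has covered 40% of the way to its product bond order, and N3-C5 has covered 29% of the way to its product bond order. Its partner has C1-C7 at 2.19 Å and N3-C5 at 2.27 Å at the transition state of path 2. C1-C7 has covered 40% of the way to its product bond order, and N3-C5 has covered 30% of the way to its product bond order.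

Over to the pair C1-C5 and N3-C7. Here the calculation finds C1-C5 at 2.17 Å and N3-C7 at 2.34 Å at the transition state of path 3. C1-C5 has covered 38% of the way to its product bond order, and N3-C7 has covered 26% of the way to its product bond order. The remaining structure has C1-C5 at 2.19 Å and N3-C7 at 2.29 Å at the transition state of path 4. C1-C5 has covered 38% of the way to its product bond order, and N3-C7 has covered 27% of the way to its product bond order. The transition state is early in all four paths.

Back to the barriers, pair by pair. The barrier in electronic energy above the separated molecules at ωB97M-V/def2-TZVP//B3LYP-D3(BJ)/def2-SVP in the gas phase of path 3 and that of path 4 lie 0.4 kcal/mol apart, which counts as about the same. Path 4 and path 3 lie too close to name a winner. Next, paths 4 and 1: the barrier in electronic energy above the separated molecules at ωB97M-V/def2-TZVP//B3LYP-D3(BJ)/def2-SVP in the gas phase of path 4 and that of path 1 lie 0.8 kcal/mol apart, which counts as about the same. Then paths 4 and 2: the barrier in electronic energy above the separated molecules at ωB97M-V/def2-TZVP//B3LYP-D3(BJ)/def2-SVP in the gas phase of path 2 lies 2.1 kcal/mol above that of path 4. The series covers a range of 2.1 kcal/mol between the lowest and the highest value of the barrier in electronic energy above the separated molecules at ωB97M-V/def2-TZVP//B3LYP-D3(BJ)/def2-SVP in the gas phase in the series.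

A second set of barriers is worth keeping beside these. Path 1 has a barrier on path 1 of 3.4 kcal/mol in electronic energy above the separated molecules at B3LYP-D3(BJ)/def2-SVP in the gas phase. Path 2 has a barrier on path 2 of 5.0 kcal/mol in electronic energy above the separated molecules at B3LYP-D3(BJ)/def2-SVP in the gas phase. Path 3 has a barrier on path 3 of 3.3 kcal/mol in electronic energy above the separated molecules at B3LYP-D3(BJ)/def2-SVP in the gas phase. Path 4 has a barrier on path 4 of 2.4 kcal/mol in electronic energy above the separated molecules at B3LYP-D3(BJ)/def2-SVP in the gas phase.

Last, the products. In rising order of the reaction energy in electronic energy between the separate, relaxed molecules of the two sides at ωB97M-V/def2-TZVP//B3LYP-D3(BJ)/def2-SVP in the gas phase: path 3, -36.9 kcal/mol, and path 4, -36.3 kcal/mol, about the same; path 1, -34.1 kcal/mol, and path 2, -33.6 kcal/mol, about the same.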